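`CO[c:6]1o[cH:4][cH:5][cH:3]1.FC(F)[CH:8]=[O:7]`

One position changes in this series: the group on C8, and the groups tried there are difluoromethyl, acetoxymethyl, oxazol-2-yl and 1,3-dioxolan-2-yl. Before any energy is trusted, what has to be known is what the reaction does to the atoms. Take the difluoromethyl case as drawn: `CO[c:6]1o[cH:4][cH:5][cH:3]1.FC(F)[CH:8]=[O:7]>>CO[C@:6]12O[C@H:4]([CH:5]=[CH:3]1)[C@H:8](C(F)F)[O:7]2`. Every member has `COc1ccco1` as one partner. The other partner is `O=CC(F)F`, `CC(=O)OCC=O`, `O=Cc1ncco1` or `O=CC1OCCO1`.

Two bonds form in every member, C4-C8 and C6-O7. The carbon-oxygen double bond C8-O7 drops to a single bond, C5-C3 rises to a double bond, and C4-C5 and C3-C6 drop to single bonds. At the transition state the reacting atoms form a ring of six atoms: C4, C5, C3, C6, O7 and C8. The drawn product of the difluoromethyl member, `CO[C@@:6]12[CH:3]=[CH:5][C@@H:4](O1)[C@H:8](C(F)F)[O:7]2`, keeps the methoxy group on C6 and the varied group on C8.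

Where does the change sit? The varied group is bonded directly to C8, one of the reacting atoms, and nothing else differs between the members. As drawn, they fall into two pairs. The oxazol-2-yl and 1,3-dioxolan-2-yl groups are five-membered rings, each joined to C8 through the carbon between its two ring heteroatoms. The difluoromethyl and acetoxymethyl groups are open chains. The drawings allow a second grouping too. The carbon on C8 bears two fluorines in the difluoromethyl member, two oxygens in the 1,3-dioxolan-2-yl member, and one oxygen and one nitrogen in the oxazol-2-yl member, where it also has its double bond to that nitrogen. In the acetoxymethyl member it is a methylene with a single oxygen, and the ester lies beyond that oxygen.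

None of this says how high each barrier is, or which quantity changes along with it: the energy of the whole reaction, a distance at the transition state, or how far a bond has come. Each of these has to be asked separately, and numbers need a frame: here the level is ωB97M-V/def2-TZVP//B3LYP-D3(BJ)/def2-SVP in the gas phase, energies are told in electronic energy and a barrier is measured from the separated molecules, save where something else is named.

How high, then, is each barrier? In rising order of the barrier in electronic energy above the separated molecules at ωB97M-V/def2-TZVP//B3LYP-D3(BJ)/def2-SVP in the gas phase: the difluoromethyl member, 7.0 kcal/mol; the 1,3-dioxolan-2-yl member, 8.4 kcal/mol; the oxazol-2-yl member, 11.6 kcal/mol, and the acetoxymethyl member, 12.0 kcal/mol, about the same. How wide is the spread? The calculation arrives at a range of 5.0 kcal/mol between the lowest and the highest value of the barrier in electronic energy above the separated molecules at ωB97M-V/def2-TZVP//B3LYP-D3(BJ)/def2-SVP in the gas phase in the series. A sceptic checks a spread with a second energy method, and here it stands at a range of 7.3 kcal/mol between the lowest and the highest value of the barrier in electronic energy above the separated molecules at B3LYP-D3(BJ)/def2-SVP in the gas phase in the series.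

What has to be known next is the energy of the whole reaction: in rising order of the reaction energy in electronic energy between the separate, relaxed molecules of the two sides at ωB97M-V/def2-TZVP//B3LYP-D3(BJ)/def2-SVP in the gas phase: the difluoromethyl member, -12.2 kcal/mol; the 1,3-dioxolan-2-yl member, -10.0 kcal/mol; the acetoxymethyl member, -8.5 kcal/mol; the oxazol-2-yl member, -6.6 kcal/mol. Does the reaction energy go along with the barrier here? Among the four members, in every pair that differs in both, the lower barrier in electronic energy above the separated molecules at ωB97M-V/def2-TZVP//B3LYP-D3(BJ)/def2-SVP in the gas phase goes with the lower reaction energy between the separate, relaxed molecules of the two sides. Attention turns to the saddle point itself.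

What distance separates C6 from O7 there? In rising order of the length of C6-O7 at the transition state: the oxazol-2-yl member, 2.07 Å; the acetoxymethyl member, 2.20 Å, and the difluoromethyl member, 2.20 Å, about the same; the 1,3-dioxolan-2-yl member, 2.25 Å. Does the C6-O7 distance at the transition state go along with the barrier? Among the four members, in three of the four pairs that differ in both, the lower barrier in electronic energy above the separated molecules at ωB97M-V/def2-TZVP//B3LYP-D3(BJ)/def2-SVP in the gas phase goes with the longer C6-O7 distance at the transition state, in the other one with the shorter; in one further pair the barrier differs though that distance does not. The other new bond comes next.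

For the open-chain groups, the optimised structures have a C4-C8 distance of 1.81 Å at the transition state of the difluoromethyl member and a C4-C8 distance of 1.82 Å at the transition state of the acetoxymethyl member. For the ring groups, the calculation brings a C4-C8 distance of 1.83 Å at the transition state of the oxazol-2-yl member and a C4-C8 distance of 1.78 Å at the transition state of the 1,3-dioxolan-2-yl member.

A distance is one ruler, and a sceptic wants a second. The bond orders are of Wiberg's kind, in the IAO basis, at B3LYP-D3(BJ)/def2-SVP. How far has C4-C8 come by that ruler? C4-C8 has made 65% of its change in bond order at the transition state of the difluoromethyl member, and C4-C8 has made 65% of its change in bond order at the transition state of the acetoxymethyl member. Likewise, C4-C8 has made 67% of its change in bond order at the transition state of the 1,3-dioxolan-2-yl member, and C4-C8 has made 67% of its change in bond order at the transition state of the oxazol-2-yl member. And the carbon-oxygen bond that forms? In rising order of the share of its change in bond order that C6-O7 has made at the transition state: the 1,3-dioxolan-2-yl member, 23%, and the acetoxymethyl member, 25%, and the difluoromethyl member, 25%, about the same; the oxazol-2-yl member, 33%.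

Which of the two new bonds has come further in each member? At the transition state of the difluoromethyl member, C4-C8 is further along than C6-O7, and C4-C8 is further along than C6-O7 at the transition state of the acetoxymethyl member. The ring groups give the same kind of answer: at the transition state of the 1,3-dioxolan-2-yl member, C4-C8 is further along than C6-O7, and at the transition state of the oxazol-2-yl member, C4-C8 is further along than C6-O7. One thing remains to ask: where on the path does the saddle point stand? The transition state is central in all four members.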